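Groups off the drawing, `COC(OC)/C(C)=[C:7]1\[CH2:3][C:6](=O)[O:8]1>>COC(OC)C(C)=[C:7]=[CH2:3].O=[C:6]=[O:8]`: C7 bears, through its double bond outside the ring, a carbon with a methyl group and a dimethoxymethyl group, and C3 next to it is a plain methylene with two hydrogens.

As drawn, from left to right, this step is a loss of carbon dioxide from a 4-alkylidene beta-lactone to an allene.

The left side is one molecule, and it holds a four-membered lactone ring. In that ring C7 is the alkene carbon, C6 is the carbonyl carbon with its oxygen outside the ring, and O8 is the ring oxygen between C6 and C7.

The right side is two molecules. One is the allene, with C7 as its central carbon and C3 as its methylene end. The other is carbon dioxide, made of C6, its carbonyl oxygen and O8.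

Two ring bonds are lost: C3-C6 breaks and O8-C7 breaks. These two share no atom. No pair of atoms that stands apart in the lactone is bonded on the right. The change in the remaining pair of ring bonds is one of order. C3-C7, single in the lactone, rises to a double bond, the second double bond at C7. C6-O8, single in the lactone, rises to a double bond, the second double bond at C6.

Throughout this class one molecule becomes two; the geometries, the harmonic frequencies and the energies all come from one level, B3LYP-D3(BJ)/def2-SVP in the gas phase; the two reaction energies told here are taken between the separate, relaxed molecules of the two sides, as the product side's energy less the reactant side's. In electronic energy the reaction energy is 3.5 kcal/mol, with zero-point energy 0.4 kcal/mol: this step's correction comes to -3.1 kcal/mol. The correction is a change in zero-point energy, the energy that every vibration keeps even at absolute zero: where one molecule splits, some of its vibrations turn into translation and rotation of the two parts, which takes from the product side's zero-point energy. Taking every class together, over 8,144 computed steps in which one molecule becomes two, none larger than 24 non-hydrogen atoms, the correction has a median of -3.8 kcal/mol, and four in five lie between -5.0 kcal/mol and -2.4 kcal/mol; without a class to go by, the estimate is the electronic reaction energy less 3.8 kcal/mol, give or take 1.4 kcal/mol. Counting this class alone, 60 steps give a median correction of -3.1 kcal/mol, four in five between -3.3 kcal/mol and -2.9 kcal/mol; this step lies inside that range. With the class known, take 3.1 kcal/mol off a further step's electronic reaction energy to get the one with zero-point energy, with a margin of 0.2 kcal/mol (how far that range reaches from its median); it is the correction's spread that the margin measures: how accurate the reaction energy is at this level is another matter. The coarser rule, worked on this step, gives -0.3 kcal/mol where the calculation has 0.4 kcal/mol: 0.7 kcal/mol apart, inside the coarser rule's margin of 1.4 kcal/mol. The class's rule on this step: 3.5 kcal/mol less 3.1 kcal/mol gives 0.4 kcal/mol, which is the computed value to the tenth; here the class's rule comes nearer.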